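Question: which bonds change in the step `[CH:9]#[N+:7][NH-:3].O=C1C=CC(=O)N1C[CH:2]=[CH2:6]>>O=C1C=CC(=O)N1C[C@@H:2]1[CH:9]=[N:7][NH:3][CH2:6]1`, and what margin belongs on a further step of its class?

Answer: C9-C2 and N3-C6 have to be made, and no bond is drawn as broken outright. The step drawn here, read from left to right, is a 1,3-dipolar cycloaddition of a nitrile imine to an alkene. The nitrile imine `[CH:9]#[N+:7][NH-:3]` is a chain of three heavy atoms. C9 carries one hydrogen and is triply bonded to N7, N7 bears the formal positive charge, and N3 carries one hydrogen and the formal negative charge. The alkene `[CH2:6]=[CH:2]CN1C(=O)C=CC1=O` has a methylene end, C6, doubly bonded to C2. C2 carries one hydrogen and a methylene group, which links it to the nitrogen of a five-membered imide ring with two carbonyl groups. C2-C6 drops to a single bond. C9-N7 is drawn triple on the reactant side and double on the product side. C2, C9, N7, N3 and C6 make up the new five-membered ring of the product `O=C1C=CC(=O)N1C[C@@H:2]1[CH:9]=[N:7][NH:3][CH2:6]1`, a neutral molecule in which neither formal charge remains. In that ring, C2 is a stereocentre as drawn, bearing its hydrogen, C9, C6 and the methylene group that leads to the imide nitrogen.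

The energies are electronic, in the gas phase; reaction energies are differences between the separate, relaxed molecules of the two sides; the geometries come from B3LYP-D3(BJ)/def2-SVP and stay the same at both levels. The reaction energy of this step is -67.4 kcal/mol at M06-2X/def2-TZVP, -70.2 kcal/mol at ωB97M-V/def2-TZVP: the reaction energy shifts by -2.8 kcal/mol. Among the 323 steps counted for this class, the same change of level shifts the reaction energy by -3.4 kcal/mol in the median, by -4.1 kcal/mol to -2.9 kcal/mol in eight of ten; among those counted, this step lies over that span. On a further step of the class, take 3.4 kcal/mol off the value at M06-2X/def2-TZVP, and the result estimates its reaction energy at ωB97M-V/def2-TZVP, allowing 0.7 kcal/mol (how far the span above reaches from its median); such a margin covers the move from one level to the other and says nothing of the error left at the second. On this step: -67.4 kcal/mol less 3.4 kcal/mol gives -70.8 kcal/mol, where ωB97M-V/def2-TZVP gives -70.2 kcal/mol, 0.6 kcal/mol away, inside the margin; a step beyond the span's end nearer the median can still lie inside the margin, which is the span's longer side.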